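As drawn in `C[N-:4][N+:2]#[C:8]C(F)(F)F.COC(C[C:5]#[CH:9])OC>>COC(C[c:5]1[n:4](C)[n:2][c:8](C(F)(F)F)[cH:9]1)OC`, a trifluoromethyl group sits on C8 and a methyl group on N4, and these two atoms are the ends of a chain of three atoms in the first reactant. The middle atom, N2, carries a formal positive charge and is joined to C8 by a triple bond. N4, joined to N2 by a single bond, carries a formal negative charge, and the molecule as a whole is neutral. The second reactant has a carbon-carbon triple bond at the end of a chain: C9 bears a hydrogen, and C5 bears a methylene group, which is attached to a carbon carrying two methoxy groups and a hydrogen. Two bonds form, and each reaches from one molecule to the other: C8-C9 joins the carbon bearing the trifluoromethyl group to the terminal carbon, and N4-C5 joins the methylated nitrogen to the carbon that carries the side chain. C8-N2 and C9-C5 each give up their triple-bond character. The product holds one new ring of five atoms. In it N2 bears no substituent, while N4, C5, C8 and C9 each bear the group they brought with them.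

For this reaction's class there is a card (the numbers of one class's reactions, counted together), made from 30 reactions that we computed ourselves; as drawn, each is a 1,3-dipolar cycloaddition of a nitrile imine to an alkyne; all of them pair a nitrile imine with a terminal alkyne; of each the card counts the path that bonds the substituted carbon of the alkyne to the nitrogen end of the dipole. Measured from the separated molecules, every barrier here is an electronic energy at ωB97M-V/def2-TZVP//B3LYP-D3(BJ)/def2-SVP in the gas phase. On the card the middle eight tenths of the barriers run from 1.4 kcal/mol to 8.8 kcal/mol, around a median of 6.0 kcal/mol. Tried on its own members, each left out in turn, the median of the others misses the calculated barrier by 2.5 kcal/mol on the mean; 47% of these estimates lie within two kcal/mol. The other members' median gives this reaction 6.0 kcal/mol. Computed, this reaction's barrier comes to 7.7 kcal/mol. That lies inside the span of the card's middle eight tenths. The estimate missed by 1.7 kcal/mol, too low; that is smaller than the card's mean error of 2.5 kcal/mol. At the saddle point, C8-C9 spans 2.24 Å to 2.35 Å over the card's middle eight tenths, is estimated at 2.29 Å and calculated at 2.30 Å; N4-C5 spans 2.45 Å to 2.70 Å over the card's middle eight tenths, is estimated at 2.62 Å and calculated at 2.56 Å.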